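`C[CH:10]=[CH2:6].Fc1ccc([C:4](=[O:2])[O:9][OH:1])cc1`

C10 carries a methyl group and C6 is a bare methylene end. On the other partner, O1 carries H1 and is joined to O9, and O9 is joined to the carbonyl carbon C4, whose second oxygen is O2. C4 sits on a benzene ring with a fluorine para to it.

The step as drawn: `C[CH:10]=[CH2:6].Fc1ccc([C:4](=[O:2])[O:9][OH:1])cc1>>C[C@H:10]1[CH2:6][O:1]1.Fc1ccc([C:4]([OH:2])=[O:9])cc1`.

The step drawn here, read from left to right, is an epoxidation of an alkene by a peracid (the Prilezhaev reaction).

Comparing the two sides: C6-O1 forms, C10-O1 forms and H1-O2 forms, while O1-H1 and O1-O9 break. C6-C10 drops to a single bond, C4-O2 drops to a single bond, and O9-C4 rises to a double bond.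

From the structures one would expect the double bond to attack O1 as a nucleophile while O1-O9 breaks. The forecaster reasoned that the methyl group on C10 would lower the barrier. The forecaster thought that the para fluorine would make the peroxide oxygen more electrophilic. The forecaster judged the O1-O9 bond to be weak. The forecaster expected an exothermic step, with a weak peroxide bond and a carbon-carbon pi bond traded for two carbon-oxygen sigma bonds and a stronger oxygen-hydrogen bond.

Convention for these notes: unless the sentence names something else, read every energy as electronic energy at ωB97M-V/def2-TZVP on geometries from B3LYP-D3(BJ)/def2-SVP in the gas phase and every barrier as measured from the separated molecules. The saddle point stands at a barrier of 22.4 kcal/mol in electronic energy above the separated molecules at ωB97M-V/def2-TZVP//B3LYP-D3(BJ)/def2-SVP in the gas phase. As for the height of this climb, the blind forecast of 15.0 kcal/mol for the barrier in electronic energy above the separated molecules at ωB97M-V/def2-TZVP//B3LYP-D3(BJ)/def2-SVP in the gas phase was 7.4 kcal/mol too low.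

Now through the kinds of energy, one at a time. Next along comes a barrier of 22.5 kcal/mol in electronic energy with zero-point energy above the separated molecules at ωB97M-V/def2-TZVP//B3LYP-D3(BJ)/def2-SVP in the gas phase. The enthalpy of activation is the enthalpy difference between the saddle point and the starting molecules: electronic energy plus zero-point and thermal motion plus the pressure-volume term. In that kind the saddle point stands at a barrier of 22.3 kcal/mol in enthalpy above the separated molecules at ωB97M-V/def2-TZVP//B3LYP-D3(BJ)/def2-SVP in the gas phase. Free energy comes next, with a barrier of 33.4 kcal/mol in free energy (harmonic, 1 atm) above the separated molecules at ωB97M-V/def2-TZVP//B3LYP-D3(BJ)/def2-SVP in the gas phase. Changing the treatment of the low modes gives a barrier of 34.6 kcal/mol in free energy (low modes after Grimme, 1 atm) above the separated molecules at ωB97M-V/def2-TZVP//B3LYP-D3(BJ)/def2-SVP in the gas phase. Changing the standard state brings a barrier of 31.5 kcal/mol in free energy (harmonic, 1 M) above the separated molecules at ωB97M-V/def2-TZVP//B3LYP-D3(BJ)/def2-SVP in the gas phase. Its low-mode counterpart is a barrier of 32.7 kcal/mol in free energy (low modes after Grimme, 1 M) above the separated molecules at ωB97M-V/def2-TZVP//B3LYP-D3(BJ)/def2-SVP in the gas phase.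

So far every count began at the separated molecules. The other zero is the complex of the two partners. Counted from there, the saddle point stands at a barrier of 26.7 kcal/mol in electronic energy above the complex of the two partners at ωB97M-V/def2-TZVP//B3LYP-D3(BJ)/def2-SVP in the gas phase. The same zero in free energy gives a barrier of 27.5 kcal/mol in free energy (harmonic, 1 atm) above the complex of the two partners at ωB97M-V/def2-TZVP//B3LYP-D3(BJ)/def2-SVP in the gas phase. Counted from the complex of the two partners the barrier in electronic energy at B3LYP-D3(BJ)/def2-SVP in the gas phase is 6.2 kcal/mol higher than counted from the separated molecules. Keep basis-set superposition in mind: with a double-zeta basis, partners that sit close use each other's basis functions, so the complex and the saddle point both come out a few kcal/mol too low relative to the separated molecules.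

Now where the step leads. The step shows a reaction energy that comes to -56.1 kcal/mol in electronic energy between the minima at the two ends of the path at B3LYP-D3(BJ)/def2-SVP in the gas phase. It also shows a reaction energy that comes to -55.8 kcal/mol in electronic energy between the minima at the two ends of the path at ωB97M-V/def2-TZVP//B3LYP-D3(BJ)/def2-SVP in the gas phase. It also has a reaction energy that comes to -50.7 kcal/mol in electronic energy between the separate, relaxed molecules of the two sides at ωB97M-V/def2-TZVP//B3LYP-D3(BJ)/def2-SVP in the gas phase. The blind forecast of -50.0 kcal/mol for the reaction energy in electronic energy between the separate, relaxed molecules of the two sides at ωB97M-V/def2-TZVP//B3LYP-D3(BJ)/def2-SVP in the gas phase was 0.7 kcal/mol too high, which counts as a hit.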